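The bonds that have to be made and broken, named by their atom labels, are read from the reaction `C[N:4]=[C:3]=O.C=[CH:7][O:1]C>>C=[CH:7][N:4](C)[C:3](=O)[O:1]C`. A carbon-nitrogen bond forms, a carbon-oxygen bond forms, a carbon-oxygen bond breaks and a carbon-nitrogen double bond becomes a single bond: this step and the other members of its class, steps that start from two molecules, taken from a public data set and computed anew, share this pattern of bonds. Of a structure only the changing bonds, and which of them have an atom in common, decide on membership; 10 non-hydrogen atoms is the largest member's size. One molecule is methyl isocyanate, `C[N:4]=[C:3]=O`: a methyl group sits on N4, N4 is doubly bonded to C3, and C3 carries a second double bond to its terminal oxygen. The other molecule is methyl vinyl ether, `C=[CH:7][O:1]C`: O1 links a methyl group to C7, and C7 bears one hydrogen and a double bond to a terminal methylene carbon. Each molecule supplies two of the reacting atoms: N4 and C3 come from the isocyanate, C7 and O1 from the ether. C7-N4 forms at the nitrogen that carries the methyl group, and O1-C3 forms at the carbon lying between nitrogen and oxygen. C7-O1 breaks, and N4-C3 drops to a single bond. At the saddle point the reacting atoms C7, N4, C3 and O1 form a ring of four atoms. In the product, `C=[CH:7][N:4](C)[C:3](=O)[O:1]C`, N4 bears the vinyl group through the new bond to C7, and C3 bears the methoxy group through the new bond to O1. Both barriers are electronic energies in the gas phase, counted from the separated molecules, on geometries from B3LYP-D3(BJ)/def2-SVP. Between M06-2X/def2-TZVP and ωB97M-V/def2-TZVP this step's barrier moves by -2.5 kcal/mol: from 55.2 kcal/mol to 52.7 kcal/mol. For that change the class's median is -2.6 kcal/mol over 70 steps computed alike; eight of ten lie between -3.7 kcal/mol and -1.7 kcal/mol; this step lies inside that span. What carries over to a next step computed alike is the barrier at M06-2X/def2-TZVP plus the class's median, with an allowance of 1.1 kcal/mol, as an estimate of the barrier at ωB97M-V/def2-TZVP: it held in eight of ten or more of these steps. With nothing added this step's barriers at M06-2X/def2-TZVP and at ωB97M-V/def2-TZVP lie 2.5 kcal/mol apart; the class's median added gives a sum of 52.6 kcal/mol, 0.1 kcal/mol away: within the allowance. This step is one of the 70 steps counted.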